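Bonds to keep track of in `O=[C:7]([N:9]=[N+:8]=[N-:5])[c:2]1cccc(F)c1>>[N:5]#[N:8].O=[C:7]=[N:9][c:2]1cccc(F)c1`: C2-N9 has to be made, C2-C7 and N9-N8 have to be broken. As drawn, from left to right, this step is a Curtius rearrangement.

Note to self on what's what. The left side is a single molecule, meta-fluorobenzoyl azide; the right side is two molecules, dinitrogen and meta-fluorophenyl isocyanate. C2 is the ring carbon of a benzene ring, and it carries the acyl group. The ring's one other substituent is a fluorine, meta to C2, and neither that fluorine nor any ring bond is on the list of changes. C7 is the carbonyl carbon: a double bond to an unlabelled oxygen, a single bond to C2, a single bond to N9. The azide is a chain of three nitrogens. N9 is the inner one, singly bonded to C7 and doubly bonded to N8. N8 carries the formal plus charge and N5 the formal minus charge, with a double bond drawn between them.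

Now the changes. C2-C7 breaks and C2-N9 forms, so the ring carbon trades C7 for the neighbouring N9 as its partner. N9-N8 breaks, and N8-N5 rises to a triple bond, so N8 and N5 end up as a neutral molecule of their own, with both drawn charges gone. C7-N9 rises to a double bond. In the new molecule, N9 bears C2 and C7, and C7 bears two double bonds, one to oxygen and one to N9, with no carbon on it.

Gas phase, electronic energies, barriers from the reactant at its lowest located minimum; the geometries come from B3LYP-D3(BJ)/def2-SVP. This step's barrier is 41.1 kcal/mol at B3LYP-D3(BJ)/def2-SVP and 31.9 kcal/mol at ωB97M-V/def2-TZVP: it moves by -9.2 kcal/mol. Over 203 steps of the class, computed alike, that change has a median of -8.0 kcal/mol; its middle eight tenths run from -9.1 kcal/mol to -7.2 kcal/mol: this step lies under the lower end of that span. In eight of ten or more of these steps the class's median, added to the barrier at B3LYP-D3(BJ)/def2-SVP, gave the barrier at ωB97M-V/def2-TZVP to within 1.1 kcal/mol: on a next step of the class computed alike allow for that much. Held against this step: the sum, 33.1 kcal/mol, lies 1.2 kcal/mol from the barrier at ωB97M-V/def2-TZVP, 31.9 kcal/mol: outside the allowance.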